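Student: In `N[C:4]1([NH2:3])C(O[CH:8]=[CH2:9])C[CH2:2]1>>[H]/[N:3]=[C:4](\N)C1C[CH2:2][CH:8]([CH3:9])O1`, which bonds change, how far has each come at the saddle point, and how high is the barrier?

Tutor: Look at the groups around the reacting atoms. The reactant `[CH2:9]=[CH:8]OC1C[CH2:2][C:4]1(N)[NH2:3]` is a four-membered carbon ring. C4 is a ring carbon that bears two amino groups, one of them N3 with the hydrogen H3. One ring neighbour of C4 is the methylene carbon C2. The other ring neighbour carries an ether oxygen, and that oxygen holds the vinyl group with C8 next to the oxygen and C9 at the end.

Now set the product `[H]/[N:3]=[C:4](\N)C1C[CH2:2][CH:8]([CH3:9])O1` beside it. C2-C4 breaks, which opens the four-membered ring. C8-C2 forms, and a five-membered ring with the ether oxygen in it closes. N3-H3 breaks and C9-H3 forms, so C9 is a methyl carbon in the product. C4-N3 rises to a double bond, and C8-C9 drops to a single bond. The six atoms H3, N3, C4, C2, C8 and C9 make up the ring of reacting atoms at the transition state.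

What would one expect from the drawings alone? The forecaster pictured a group transfer in one event. It reasoned that the opening of the small ring, the new carbon-nitrogen double bond next to the second amino group and the new five-membered ring should all help the product. The forecaster thought the vinyl ether should make C9 ready to take up a proton-like hydrogen, and it thought the second amino group would steady C4. The forecaster argued that these features should bring the barrier down, but it expected a real cost to remain since a bond to hydrogen and a carbon-carbon bond would both have to break. For the hydrogen, the forecaster expected N3-H3 to be clearly stretched and C9-H3 to be still long. It reasoned that such a stretch would cost N3-H3 a large share of its bond order, so N3-H3 should be the further along of the two.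

Now the geometry. The saddle point of the calculation shows 1.92 Å for C9-H3 and 2.22 Å for C8-C2 and 1.05 Å for N3-H3 and 2.57 Å for C2-C4 at the transition state. On the bond from carbon to hydrogen: the forecast of 1.42 Å for C9-H3 was 0.50 Å too short. On the bond from nitrogen to hydrogen: the forecast of 1.30 Å for N3-H3 was 0.25 Å too long.

Lengths say where the atoms stand; how far each bond has changed needs bond orders. A word on definitions: bond orders are Wiberg bond orders in the IAO basis and charges are IAO charges, at B3LYP-D3(BJ)/def2-SVP on the data set's geometries. On the two carbon-carbon bonds: C2-C4 has made 85% of its change in bond order at the transition state, and C8-C2 has made 46% of its change in bond order. On the two bonds to hydrogen: N3-H3 has made 17% of its change in bond order, and C9-H3 has made 11% of its change in bond order. Comparing across the two pairs, C2-C4 is further along than N3-H3 at the transition state, and at the transition state, C9-H3 is less advanced than C8-C2. On the two bonds to H3: the blind forecast that N3-H3 would be further along than C9-H3 at the transition state has the numbers leaning in its favour: they put N3-H3 ahead, though not by enough on every measure for a firm call. For the four bonds as a set, the four forming and breaking bonds have made 40% of their change in bond order on average at the transition state, and the calculation gives a synchronicity of 0.57 at the transition state.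

Where does the charge sit in this picture? The calculation gives C2 with a charge of -0.49 e at the transition state and C4 with a charge of 0.30 e.

Now the energies, with the convention stated once: unless something else is named, an energy here is an electronic energy at B3LYP-D3/TZVP in the gas phase, and a barrier is counted from the reactant as the data set optimised it on its own. The saddle point and the energies, at B3LYP-D3/TZVP, come from the RGD1 data set, which assigned the saddle point to this reaction with a trained classifier and reports no path followed from it at a DFT level; ours, on the data set's geometries, are the bond orders and charges, at B3LYP-D3(BJ)/def2-SVP. The calculation gives a barrier of 69.8 kcal/mol in electronic energy at B3LYP-D3/TZVP in the gas phase (above the reactant as the data set optimised it on its own). On the height of the barrier: the blind forecast of 37.0 kcal/mol for the barrier in electronic energy at B3LYP-D3/TZVP in the gas phase (above the reactant as the data set optimised it on its own) was 32.8 kcal/mol too low. For the two sides, the calculation gives a reaction energy of -35.8 kcal/mol in electronic energy at B3LYP-D3/TZVP in the gas phase (between the molecules of the two sides, each as the data set optimised it on its own). For the way back, the calculation gives a reverse barrier in electronic energy at B3LYP-D3/TZVP in the gas phase (above the product as the data set optimised it on its own) that comes to 105.6 kcal/mol.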